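`C[S@:7](=[O:8])[CH2:4]/[CH:1]=[CH:3]/c1ccc(C(F)(F)F)cc1`

C3-O8 forms in the step `C[S@:7](=[O:8])[CH2:4]/[CH:1]=[CH:3]/c1ccc(C(F)(F)F)cc1>>C[S:7][O:8][C@H:3](c1ccc(C(F)(F)F)cc1)[CH:1]=[CH2:4]`. C4-S7 breaks in the same step.

The step drawn here, read from left to right, is a [2,3]-sigmatropic rearrangement of an allylic sulfoxide or selenoxide (the Mislow-Evans type).

What is the molecule on the left? It is a sulfoxide with S7 as its sulfur. S7 carries O8 through a double bond, a methyl group and the methylene carbon C4, and it is a stereocentre as drawn. C4 is joined to C1. C1 and C3 share a double bond, drawn trans, and each of the two carries one hydrogen. C3 also bears a benzene ring with a trifluoromethyl group para to it.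

What is the molecule on the right? It is a sulfenate ester, in which O8 links S7 and its methyl group to C3. S7 is no stereocentre in this molecule as drawn. C3 is the stereocentre here, with O8, the benzene ring, one hydrogen and C1 as its four partners. C1 and C4 make up a vinyl group, and C4 is its methylene end.

Which further bonds differ between the two drawings? C1-C4 rises to a double bond. C1-C3 drops to a single bond. S7-O8 drops to a single bond.

Which atoms make up the reacting ring? S7, O8, C3, C1 and C4 are the reacting atoms, and at the transition state they form a ring of five atoms.

Electronic energies in the gas phase are used throughout; one set of geometries, optimised at B3LYP-D3(BJ)/def2-SVP, serves both levels; reaction energies are differences between the reactant and the product, each at its lowest located minimum. The reaction energy of this step is -5.3 kcal/mol at B3LYP-D3(BJ)/def2-SVP, 7.4 kcal/mol at B3LYP-D3(BJ)/def2-TZVP; the shift is +12.7 kcal/mol; the reaction energy's sign turns between the two levels. For this class (139 counted steps), shifts run from +6.5 kcal/mol to +13.0 kcal/mol in eight cases of ten, with a median of +11.6 kcal/mol; among those counted, this step lies inside that span. For a further step in this class, the estimate of the reaction energy at B3LYP-D3(BJ)/def2-TZVP is the value at B3LYP-D3(BJ)/def2-SVP plus 11.6 kcal/mol; 5.1 kcal/mol is the margin (how far that span reaches from its median); the margin is on the shift between the two levels alone, not on how accurate either level is. For this step the rule yields -5.3 kcal/mol plus 11.6 kcal/mol, that is 6.3 kcal/mol; at B3LYP-D3(BJ)/def2-TZVP the calculation gives 7.4 kcal/mol; the two values lie 1.1 kcal/mol apart, inside the margin.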